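Before anything else, read the groups off the drawing: `CO[C:3]1=[CH:8][C@@H:1](c2ccncc2)[C:9]1=O>>CO[C:3](/[CH:8]=[CH:1]\c1ccncc1)=[C:9]=O`. On the left stands a four-membered ring of carbons. C3 carries the methoxy group and is double-bonded to C8, which carries a hydrogen and nothing more. Next to C3 sits C9, the carbonyl carbon with its oxygen. C1 closes the ring between C8 and C9. It is the one saturated carbon of the ring, and it bears a hydrogen and a pyridine ring, joined through the carbon opposite the ring nitrogen.

Now the right side of the drawing. C9-C1 breaks, and the ring is open. C3-C8 drops to a single bond. C8-C1 rises to a double bond. C9-C3 rises to a double bond, and C9 keeps its oxygen, so C3, C9 and that oxygen make up the ketene unit. The methoxy group stays on C3 and the pyridine ring stays on C1. On C8-C1 in the product the drawing puts the pyridine ring cis to C3.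

As drawn, from left to right, this step is an electrocyclic ring opening of a cyclobutenone to a vinylketene.

From the structures alone, one would expect these two groups to set the height of the barrier. The forecaster reasoned that the methoxy group would stiffen the reactant by sharing its electrons with the carbonyl (a mistake, since from C3 it donates toward C8 and not into the carbonyl), and it thought that this supposed sharing would work against the cleavage. The forecaster argued that the pyridine ring would have to rotate inward toward the ketene arm, and it reasoned that this route would lie above the outward one. The forecaster thought the opening as a whole would be uphill, and it judged that the transition state would be central. The forecaster pictured the bond breaking and the rotation of the ends running in one single stage with no intermediate.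

Now to the calculation and the energies along the way. As a convention, unless something else is named, an energy here is an electronic energy at B3LYP-D3(BJ)/def2-SVP in the gas phase, and a barrier is counted from the minimum at the reactant end of the path. Charges are IAO charges and bond orders are Wiberg bond orders in the IAO basis.

The bond to keep an eye on is C9-C1, the one that has to break. Where does it stand on the way up?

At 52% of the stretch of the path in which the bonds change the electronic energy at B3LYP-D3(BJ)/def2-SVP in the gas phase is 27.1 kcal/mol above the minimum at the reactant end of the path, with C9-C1 at 2.13 Å (bond order 0.45).

The next question for anyone planning around this step is where the top of the climb lies. The transition state lies at 63% of the stretch of the path in which the bonds change. And how high is that top? The calculation gives a barrier in electronic energy above the minimum at the reactant end of the path at B3LYP-D3(BJ)/def2-SVP in the gas phase that comes to 28.5 kcal/mol. Beside it stands a barrier in electronic energy above the minimum at the reactant end of the path at ωB97M-V/def2-TZVP//B3LYP-D3(BJ)/def2-SVP in the gas phase that comes to 33.2 kcal/mol.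

On the height of the climb, the blind forecast of 32.0 kcal/mol for the barrier in electronic energy above the minimum at the reactant end of the path at B3LYP-D3(BJ)/def2-SVP in the gas phase was 3.5 kcal/mol too high. The blind forecast that the transition state would be central does not hold: judged by how far the bond changes have come, the transition state is late. As for the course of the reaction, the forecast that the path would run in one stage holds: along the path the bonds change in one stage.

What is left of C9-C1 on the far side of the top?

At 99% of the stretch of the path in which the bonds change the electronic energy at B3LYP-D3(BJ)/def2-SVP in the gas phase is 21.1 kcal/mol above the minimum at the reactant end of the path, with C9-C1 at 2.58 Å (bond order 0.11). At 99% of that stretch the path is not yet at its end: the energy there lies 10.5 kcal/mol above the minimum at the product end of the path. The step has a reaction energy of 10.6 kcal/mol in electronic energy between the minima at the two ends of the path at B3LYP-D3(BJ)/def2-SVP in the gas phase.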